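The ring of atoms in which the bonds change can be traced on the step as drawn: `CC(C)(C)O/[CH:6]=[CH:9]/[CH2:7][O:5][C:2](C)=[NH:4]>>CC(C)(C)O[C@H:6]([NH:4][C:2](C)=[O:5])[CH:9]=[CH2:7]`. In the reactant N4, C2, O5, C7, C9 and C6 are linked in an open chain, with a double bond at each end of it. The step drawn here, read from left to right, is a [3,3]-sigmatropic rearrangement of an allylic imidate to an amide (the Overman type). Reading the two sides against each other, N4-C6 forms between the two ends of the chain, and O5-C7 breaks in the same step. The drawing also relocates the double bonds: C2-O5 rises to a double bond and C7-C9 rises to a double bond; N4-C2 drops to a single bond and C9-C6 drops to a single bond. On the product side, O5 is the carbonyl oxygen of the amide, and C6 carries both N4 and the tert-butoxy group.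

The saddle point and the minima on both sides were optimised at B3LYP-D3(BJ)/def2-SVP in the gas phase. At that saddle point the six reacting atoms form a ring in a chair shape. Every other level discussed here is a single point on those same structures, and this discussion concerns that one saddle point and passes no judgement between levels. How high does the saddle point stand above the reactant? What energy separates reactant and product? And how far do these two numbers differ from one level to the next?

Unless something else is named, barriers are counted from the reactant at its lowest located minimum and given in electronic energy, in the gas phase, at B3LYP-D3(BJ)/def2-SVP. On this footing the calculation gives a barrier of 31.6 kcal/mol at B3LYP-D3(BJ)/def2-SVP in the gas phase, in electronic energy, above the reactant at its lowest located minimum. For the step as a whole, the same structures have a reaction energy of -19.1 kcal/mol at B3LYP-D3(BJ)/def2-SVP in the gas phase, in electronic energy, between the reactant and the product, each at its lowest located minimum.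

Next comes a change of basis set alone, which yields a barrier of 31.4 kcal/mol at B3LYP-D3(BJ)/def2-TZVP//B3LYP-D3(BJ)/def2-SVP in the gas phase, in electronic energy, above the reactant at its lowest located minimum. Across the whole step, this change brings a reaction energy of -16.4 kcal/mol at B3LYP-D3(BJ)/def2-TZVP//B3LYP-D3(BJ)/def2-SVP in the gas phase, in electronic energy, between the reactant and the product, each at its lowest located minimum. With B3LYP-D3(BJ)/def2-SVP as the reference, B3LYP-D3(BJ)/def2-TZVP//B3LYP-D3(BJ)/def2-SVP moves the barrier, counted from the reactant at its lowest located minimum, by no more than 0.2 kcal/mol, in electronic energy in the gas phase: the two values count as about the same.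

The three remaining levels keep this basis set and each use another functional. The first of them yields a barrier of 40.4 kcal/mol at M06-2X/def2-TZVP//B3LYP-D3(BJ)/def2-SVP in the gas phase, in electronic energy, above the reactant at its lowest located minimum. Its value for the whole step is a reaction energy of -15.1 kcal/mol at M06-2X/def2-TZVP//B3LYP-D3(BJ)/def2-SVP in the gas phase, in electronic energy, between the reactant and the product, each at its lowest located minimum. With B3LYP-D3(BJ)/def2-SVP as the reference, M06-2X/def2-TZVP//B3LYP-D3(BJ)/def2-SVP gives a barrier, counted from the reactant at its lowest located minimum, that is 8.8 kcal/mol higher, in electronic energy in the gas phase.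

The second of the three brings a barrier of 35.6 kcal/mol at PBE0-D3(BJ)/def2-TZVP//B3LYP-D3(BJ)/def2-SVP in the gas phase, in electronic energy, above the reactant at its lowest located minimum. Between the two ends of the step it has a reaction energy of -16.4 kcal/mol at PBE0-D3(BJ)/def2-TZVP//B3LYP-D3(BJ)/def2-SVP in the gas phase, in electronic energy, between the reactant and the product, each at its lowest located minimum. With B3LYP-D3(BJ)/def2-SVP as the reference, PBE0-D3(BJ)/def2-TZVP//B3LYP-D3(BJ)/def2-SVP gives a barrier, counted from the reactant at its lowest located minimum, that is 4.0 kcal/mol higher, in electronic energy in the gas phase.

The third provides a barrier of 38.0 kcal/mol at ωB97X-D/def2-TZVP//B3LYP-D3(BJ)/def2-SVP in the gas phase, in electronic energy, above the reactant at its lowest located minimum. For the whole step it has a reaction energy of -17.6 kcal/mol at ωB97X-D/def2-TZVP//B3LYP-D3(BJ)/def2-SVP in the gas phase, in electronic energy, between the reactant and the product, each at its lowest located minimum. With B3LYP-D3(BJ)/def2-SVP as the reference, ωB97X-D/def2-TZVP//B3LYP-D3(BJ)/def2-SVP gives a barrier, counted from the reactant at its lowest located minimum, that is 6.4 kcal/mol higher, in electronic energy in the gas phase.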